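`N#Cc1cccc([C:2]2=[CH:1][CH2:7][C:6](=[O:4])[CH2:5]2)c1`

Two bonds have to break, C7-C6 and C5-C6, in `N#Cc1cccc([C:2]2=[CH:1][CH2:7][C:6](=[O:4])[CH2:5]2)c1>>N#Cc1cccc([C:2]([CH:1]=[CH2:7])=[CH2:5])c1.[C-:6]#[O+:4]`. The step drawn here, read from left to right, is a cheletropic loss of carbon monoxide from a cyclic ketone to a diene. The reactant, `N#Cc1cccc(C2=CCC(=O)C2)c1`, is a cyclic ketone whose ring has five members and holds one carbon-carbon double bond. In the labelled drawing, `N#Cc1cccc([C:2]2=[CH:1][CH2:7][C:6](=[O:4])[CH2:5]2)c1`, the ring runs from C2 through C1, C7, C6 and C5 back to C2. C6 is the carbonyl carbon, carries O4 and is bonded to the methylene carbons C7 and C5. C1 bears one hydrogen and is double-bonded to C2. C2 bears the aryl group, a phenyl ring with a cyano group meta to the point of attachment. Two molecules stand on the product side. One, `[CH2:7]=[CH:1][C:2](=[CH2:5])c1cccc(C#N)c1`, is an open-chain diene with C7 and C5 as its two methylene ends and the aryl group on C2. The other, `[C-:6]#[O+:4]`, is carbon monoxide, made up of C6 and O4 and drawn with a formal negative charge on C6 and a formal positive charge on O4. C7-C1 rises to a double bond, C2-C5 rises to a double bond, and C1-C2 drops to a single bond. C6-O4, a double bond in the ketone, is drawn as a triple bond in carbon monoxide. The product side holds no bond between atoms that are unbonded in the reactant. The geometries come from B3LYP-D3(BJ)/def2-SVP and stay the same at both levels; reaction energies are differences between the separate, relaxed molecules of the two sides; the energies are electronic, in the gas phase. This step's reaction energy reads 31.7 kcal/mol at B3LYP-D3(BJ)/def2-SVP and 25.8 kcal/mol at ωB97M-V/def2-TZVP: the reaction energy shifts by -5.9 kcal/mol. Over 454 counted steps of this class, the median shift is -4.6 kcal/mol, with eight of ten between -6.5 kcal/mol and -3.4 kcal/mol; among those counted, this step lies inside that span. With a further step of this class in hand, the estimate of the reaction energy at ωB97M-V/def2-TZVP is the value at B3LYP-D3(BJ)/def2-SVP less 4.6 kcal/mol; the margin is 1.9 kcal/mol (how far the span above reaches from its median); that margin is on the change of level alone. For this step the rule yields 31.7 kcal/mol less 4.6 kcal/mol, that is 27.1 kcal/mol; at ωB97M-V/def2-TZVP the calculation gives 25.8 kcal/mol; the difference, 1.3 kcal/mol, is inside the margin.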